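`O=[C:2]=[C:5](Cl)Cl.CC[C:1]#[C:4]OC(F)(F)F`

Notes to self, on what "the barrier" means for one saddle point. Start with the drawing. Two chlorines sit on C5 of the ketene `O=[C:2]=[C:5](Cl)Cl`, and C2 next to it carries the oxygen. In the alkyne `CC[C:1]#[C:4]OC(F)(F)F`, the ethyl group sits on C1 and the trifluoromethoxy group is attached to C4 through its oxygen. The product side is `CC[C:1]1=[C:4](OC(F)(F)F)[C:2](=O)[C:5]1(Cl)Cl`.

Reading the labels across, C5-C1 forms and C2-C4 forms. C5-C2 drops to a single bond and C4-C1 drops to a double bond. So the carbon with the two chlorines ends up bonded to the carbon with the ethyl group, and the carbonyl carbon ends up bonded to the carbon with the trifluoromethoxy group. The ring in the product has four atoms. As drawn, from left to right, this step is a [2+2] cycloaddition of a ketene with an alkyne to a cyclobutenone.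

What stays open is the height of the saddle point. How high is it, and counted from what? How far apart do the possible starting points lie? How far does the figure move from one level to the next on the same structures? And where does the step end up?

Convention for these notes: unless something else is named, an energy here is an electronic energy at ωB97M-V/def2-TZVP on geometries from B3LYP-D3(BJ)/def2-SVP in the gas phase and a barrier is counted from the separated molecules. The calculation gives a barrier of 14.0 kcal/mol at ωB97M-V/def2-TZVP//B3LYP-D3(BJ)/def2-SVP in the gas phase, in electronic energy, above the separated molecules.

Two partners also offer a second zero: the complex they form, which is the minimum at the reactant end of the path. The same saddle point carries a barrier of 18.2 kcal/mol at ωB97M-V/def2-TZVP//B3LYP-D3(BJ)/def2-SVP in the gas phase, in electronic energy, above the complex of the two partners.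

How far apart do the two zeros lie when the geometry's own level does the counting? Counted from the complex of the two partners the barrier in electronic energy at B3LYP-D3(BJ)/def2-SVP in the gas phase is 7.1 kcal/mol higher than counted from the separated molecules. One caution: in a basis of this size each partner borrows the other's basis functions once the two are close, which lowers the complex and the transition state by a few kcal/mol against the separated molecules (basis-set superposition).

Next, keep the structures and change the level. What does each level give, and how far does each move from the geometry's own level? Level after level on the same structures (the saddle point and the minima on both sides, from B3LYP-D3(BJ)/def2-SVP), the barrier in electronic energy above the separated molecules in the gas phase reads 8.5 kcal/mol at B3LYP-D3(BJ)/def2-SVP, 6.9 kcal/mol at PBE0-D3(BJ)/def2-SVP, 8.6 kcal/mol at PBE0-D3(BJ)/def2-TZVP and 14.0 kcal/mol at ωB97M-V/def2-TZVP.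

Now the shifts, one at a time. With B3LYP-D3(BJ)/def2-SVP as the reference, PBE0-D3(BJ)/def2-SVP//B3LYP-D3(BJ)/def2-SVP gives a barrier, counted from the separated molecules, that is 1.6 kcal/mol lower, in electronic energy in the gas phase. With B3LYP-D3(BJ)/def2-SVP as the reference, PBE0-D3(BJ)/def2-TZVP//B3LYP-D3(BJ)/def2-SVP moves the barrier, counted from the separated molecules, by no more than 0.1 kcal/mol, in electronic energy in the gas phase: the two values count as about the same.

Last comes the far end of the path, the ring product. The step has a -63.5 kcal/mol reaction energy at B3LYP-D3(BJ)/def2-SVP in the gas phase, in electronic energy, between the minima at the two ends of the path. The calculation also finds a -63.5 kcal/mol reaction energy at ωB97M-V/def2-TZVP//B3LYP-D3(BJ)/def2-SVP in the gas phase, in electronic energy, between the minima at the two ends of the path.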